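Start with what the drawing alone shows. The first partner, `C[O-:4]`, is a methyl group on an oxygen, O4, that bears a formal negative charge. The second, `CC1(C)[CH2:3][O:8]1`, is a three-membered ring of one oxygen and two carbons. One ring carbon carries two methyl groups. The other ring carbon is C3, a methylene, and it has only hydrogens beside its two ring bonds. O8 is the ring oxygen and is joined to both carbons. In the product, `CC(C)([CH2:3][O:4]C)[O-:8]`, the ring is gone, C3 is held by O4, and the formal negative charge stands on O8, which stays on the carbon with the two methyl groups.

So the list of changes is brief: O4-C3 forms, and C3-O8 breaks. The whole of it is `C[O-:4].CC1(C)[CH2:3][O:8]1>>CC(C)([CH2:3][O:4]C)[O-:8]`.

A drawing says nothing about heights or positions, and a sceptic wants four things. Where on the path does the transition state lie? How long are the two changing bonds there, and what is left of each? How high is the top? And what does the molecule look like close to the product end?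

Two conventions have to be fixed, or the answers mean nothing. On the bonds, bond orders are Wiberg bond orders in the IAO basis. On the energies, what follows is electronic energy at B3LYP-D3(BJ)/ma-def2-SVP (with p functions on hydrogen) in a conductor-like polarizable continuum model of methanol wherever nothing else is named, with each barrier counted from the complex of the two partners; the geometries were optimised in that medium too.

Now walk from the reactant end. The thing to watch is C3, with O4 on one side of it and O8 on the other. As to how the changes are spread over the path, along the path the bonds change in one stage. The top is the place to stop and look at both distances, and the optimised path shows that at 39% of the stretch of the path in which the bonds change the electronic energy at B3LYP-D3(BJ)/ma-def2-SVP (with p functions on hydrogen) in a conductor-like polarizable continuum model of methanol is 13.5 kcal/mol above the complex of the two partners, with O4-C3 at 2.15 Å (bond order 0.27), C3-O8 at 1.77 Å (0.59). How should that position be judged? Judged by how far the bond changes have come, the transition state is early.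

Next, the height itself. The saddle point stands for a barrier of 13.5 kcal/mol in electronic energy above the complex of the two partners at B3LYP-D3(BJ)/ma-def2-SVP (with p functions on hydrogen) in a conductor-like polarizable continuum model of methanol. Does that figure depend on the functional that gave the geometry? A single-point energy on the same structures yields a barrier of 14.2 kcal/mol in electronic energy above the complex of the two partners at ωB97M-V/def2-TZVP//B3LYP-D3(BJ)/ma-def2-SVP (with p functions on hydrogen) in a conductor-like polarizable continuum model of methanol.

One question is left. Beyond the top, look once again at C3 and its two oxygens, this time near the product end of the stretch, where the charge drawn on O8 has to find its place. What are the two distances there, and where is the energy relative to the start? In the calculation, at 95% of the stretch of the path in which the bonds change the electronic energy at B3LYP-D3(BJ)/ma-def2-SVP (with p functions on hydrogen) in a conductor-like polarizable continuum model of methanol is 13.5 kcal/mol below the complex of the two partners, with O4-C3 at 1.58 Å (bond order 0.85), C3-O8 at 2.24 Å (0.11).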